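`FC(F)(F)c1cc(Cl)c(-n2cc3c(n2)CC[C:5]3=[O:6])c(Cl)c1.[IrH+:1]<-1<-2<-3<-4<-5(<-[c-]6([c]2([c]3(C)[c]5([c]46C)C)C)C)[N:3](S(=O)(=O)c2ccc(cc2)C)CC[NH2:7]1`

I begin with what stays put on both sides of the step. The chlorines and the trifluoromethyl group stay on their aryl ring. That aryl ring stays on a pyrazole nitrogen. The sulfonyl group stays on N3. Here is the ketone with its iridium partner: `FC(F)(F)c1cc(Cl)c(-n2cc3c(n2)CC[C:5]3=[O:6])c(Cl)c1.[IrH+:1]<-1<-2<-3<-4<-5(<-[c-]6([c]2([c]3(C)[c]5([c]46C)C)C)C)[N:3](S(=O)(=O)c2ccc(cc2)C)CC[NH2:7]1>>FC(F)(F)c1cc(Cl)c(-n2cc3c(n2)CC[C@H:5]3[OH:6])c(Cl)c1.[Ir+:1]<-1<-2<-3<-45([N:3](CC[NH:7]5)S(=O)(c5ccc(C)cc5)=O)<-[c]5(C)[c-]1(C)[c]2(C)[c]3(C)[c]45C`. At the start Ir1 carries pentamethylcyclopentadienyl and a tosylated ethylenediamine. The charges drawn on the metal and on its ring cancel, and the complex is neutral. I find H1 on Ir1 and H7 on N7. C5 carries O6 as a ketone, in a five-membered ring fused to the pyrazole. What happens here is the reduction of a carbonyl group by an iridium hydride and the amine bound beside it. As the drawing has it, C5-H1 and O6-H7 form, and Ir1-H1 and N7-H7 break. Behind both energies and geometries stands OrbMol v2, which is a neural network potential. At the start and at the end the two molecules make up one complex.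

The forecaster was given the drawing, the kind of step, the method and a note on the starting form, but no number. The forecaster pictured H1 passing to C5 while H7 passed to O6, with the ketone kept off the metal and already held by a hydrogen bond from N7-H7, and that pre-organisation kept its barrier modest. It took the electron-rich ring as making H1 hydridic, and the sulfonyl group on N3 as acidifying the neighbouring amine and stabilising the developing amido form. Against that it weighed a strong iridium-hydrogen bond and a pyrazole donating into C5, which the halogenated aryl group offset only in part. The fairly unhindered five-membered ring around C5 seemed to add little steric cost. For the final form it reasoned that lost conjugation made an otherwise thermoneutral transfer mildly uphill, with the amido metal relieved by donation from N7 and a hydrogen bond from the new hydroxyl. The forecaster judged that an uphill step pointed to a saddle point slightly past the middle for the hydride, with the proton lagging.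

The hydride still bridges metal and carbon at the transition state, nearer to carbon, while the proton is on the move. I take H1 first. Ir1-H1 passes from 1.58 Å at the start to 1.83 Å in the transition structure. The guess for Ir1-H1 at the transition state, 1.73 Å, lay 0.10 Å too short. C5-H1 goes from 1.26 Å in the transition state to 1.10 Å at the end. For C5-H1 in the transition structure the guess came to 1.55 Å, 0.29 Å too long. At the saddle point the angle Ir1-H1-C5 comes to 153°. Then I follow H7. At the start N7-H7 is 1.02 Å, at the transition state 1.20 Å. At the saddle point the angle N7-H7-O6 comes to 167°. No length is given for O6-H7 at the saddle, where the method is less certain. O6-H7 is 0.97 Å at the end. I turn to the heavy atoms. O6-C5 is 1.22 Å at the start, 1.32 Å at the saddle point and 1.41 Å at the end. Ir1-N7 is 2.09 Å in the transition structure, against 2.15 Å at the start and 1.96 Å at the end. Ir1-N3 goes from 2.12 Å at the start to 2.09 Å at the saddle and to 2.03 Å at the end.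

I come to the energies last. OrbMol v2 was fitted to ωB97M-V/def2-TZVPD, and a small network trained at this level on like steps corrected its electronic energies. Electronic energies hold no zero-point energy, and a hydrogen moves in this step. The scale is gas-phase electronic energy, from the starting form. I read a 21.8 kcal/mol barrier. The start is one located arrangement of the partners, in one conformer, which need not be the lowest. For the barrier the forecast stood at 10.0 kcal/mol, 11.8 kcal/mol too low. Counted from the start, the final form is 7.7 kcal/mol higher. For the end minus the start the guess stood at 3.0 kcal/mol, 4.7 kcal/mol too low. Just this one step of the cycle was calculated.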